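Which bonds change in the step between a nitrone and an alkene, and what barrier does that step have? The nitrone `C1CC1[N+:5](=[CH2:4])[O-:1]` carries a cyclopropyl group on N5, and its other two reacting atoms are C4, a methylene end, and O1, which bears the formal negative charge beside the formal positive charge on N5. The alkene `CC/[CH:9]=[CH:2]/C=O` carries an ethyl group on C9 and a formyl group on C2, each of these two carbons also bears one hydrogen, and the two groups stand on opposite sides of the double bond C9-C2. The product is `CC[C@@H:9]1[CH2:4][N:5](C2CC2)[O:1][C@H:2]1C=O`. As drawn, from left to right, this step is a 1,3-dipolar cycloaddition of a nitrone to an alkene. C4-C9 forms between the methylene end and the ethyl-bearing carbon. O1-C2 forms between the oxygen of the nitrone and the formyl-bearing carbon. C4-N5 drops to a single bond, and C9-C2 drops to a single bond. The product contains a five-membered ring of O1, N5, C4, C9 and C2 and has no formal charge, and C9 and C2 are stereocentres in it. In the product N5 has three single bonds, to the cyclopropyl carbon, C4 and O1. Nothing was optimised in a solvent model: the gas-phase geometries are kept, and the energy in such a model is computed on them as they are; barriers are told in electronic energy, at B3LYP-D3(BJ)/def2-SVP; every barrier is taken from the separated molecules. For this step a barrier of 3.8 kcal/mol in the gas phase stands beside one of 5.0 kcal/mol in a conductor-like polarizable continuum model of toluene; that makes a shift of +1.2 kcal/mol. Among the steps counted for the class, 489 in all, a median shift of +1.6 kcal/mol is found, and a span of +0.9 kcal/mol to +2.4 kcal/mol for eight of ten; this step is one of the counted; it lies within that span. Turning to a further step of this class, its barrier in the gas phase plus 1.6 kcal/mol stands for the one in the conductor-like model of toluene; the margin on that is 0.8 kcal/mol (so far does the span reach from its median); what the margin covers is the shift's spread among the counted steps, not a model's error. Worked through for this step, 3.8 kcal/mol plus 1.6 kcal/mol equals 5.4 kcal/mol, beside 5.0 kcal/mol computed in the conductor-like model of toluene; the two lie 0.4 kcal/mol apart, inside the margin; without the 1.6 kcal/mol of the rule the gap is 1.2 kcal/mol.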